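`[CH:6]#[N+:9][NH-:3].c1coc([C:1]#[N:2])n1>>c1coc(-[c:1]2[nH:3][n:9][cH:6][n:2]2)n1`

`[CH:6]#[N+:9][NH-:3].FC(F)(F)[C:1]#[N:2]>>FC(F)(F)[c:1]1[nH:3][n:9][cH:6][n:2]1`

Taken from left to right as drawn, the one reaction is a 1,3-dipolar cycloaddition of a nitrile imine to a cyano group and so is the other.

The two structures differ in one group: the oxazol-2-yl member has an oxazol-2-yl group on C1 where the trifluoromethyl member has a trifluoromethyl group. The left-hand side of each reaction holds two separate molecules. One of them is common to both members: the nitrile imine, a chain of the three atoms C6, N9 and N3, with a triple bond C6-N9, a positive formal charge on N9 and a negative formal charge on N3, which bears a hydrogen. The other is a nitrile, whose cyano group holds the triple bond N2-C1. The right-hand side holds one molecule with a five-membered ring of C1, N3, N9, C6 and N2. Two bonds stand there that the left-hand side lacks, C6-N2 and N3-C1, and these close the ring. The triple bonds C6-N9 and N2-C1 are gone, and so are the formal charges on N9 and N3. The changed group sits directly on an atom whose bonds change: on the left on the cyano carbon C1, on the right on the ring carbon C1 between N2 and N3. The oxazol-2-yl group is attached through its ring carbon between oxygen and nitrogen, the trifluoromethyl group through the carbon that bears three fluorine atoms.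

The four reaction energies are computed at B3LYP-D3(BJ)/def2-SVP for the gas phase; two reaction energies within 1.0 kcal/mol of each other are too close to call; otherwise the more negative one is named as the lower; reactants and products keep the structures optimised at B3LYP-D3(BJ)/def2-SVP, where their harmonic frequencies are computed as well; for both members the reaction energy is taken between the separate, relaxed molecules of the two sides, right-hand side less left-hand side; free energy is meant at 298.15 K, with each molecule as an ideal gas at 1 atm; where two molecules become one, the free motion of two is traded for vibration in one, and the entropy so lost puts the reaction energy in free energy above the electronic one. The oxazol-2-yl member has a reaction energy of -88.9 kcal/mol in electronic energy, the trifluoromethyl member one of -90.4 kcal/mol: a difference of 1.5 kcal/mol, and the trifluoromethyl member lies lower. The oxazol-2-yl member's reaction energy in free energy amounts to -69.9 kcal/mol, the trifluoromethyl member's to -72.4 kcal/mol, so that the trifluoromethyl member lies 2.5 kcal/mol lower. The difference, the trifluoromethyl member's reaction energy less the oxazol-2-yl member's, is itself a reaction energy: that of a formal exchange, the trifluoromethyl member's reaction run forwards and the oxazol-2-yl member's run backwards. As the kind of energy changes, the oxazol-2-yl member's reaction energy shifts by +19.0 kcal/mol, the trifluoromethyl member's by +18.0 kcal/mol: the difference goes from -1.5 kcal/mol to -2.5 kcal/mol, a change of 1.0 kcal/mol. The count for this class covers 30 pairs built from 34 reactions: by size, reaction energies shift by 19.2 kcal/mol in the median and differences change by 0.4 kcal/mol; eight in ten differences change by no more than 1.1 kcal/mol; a lower member can be named in electronic energy in 20 pairs: in free energy the same member is lower in 19, the other in none, and the call is too close in 1; this pair was itself counted. On a further pair from this class, the difference in electronic energy is kept as the estimate in free energy, with 1.1 kcal/mol either way covering eight cases out of ten; in 19 of the 20 ranked pairs the lower member stays the same; one reaction energy alone shifts by 19.2 kcal/mol in the median, at least double the 0.4 kcal/mol of a difference; what is measured is the change of the kind of energy, not the error of the harmonic treatment. This pair's own difference changes by 1.0 kcal/mol between the two settings, within the rule's 1.1 kcal/mol; the trifluoromethyl member stays the lower member, in electronic energy and in free energy.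

How often such an estimate holds was counted on some computed cases of the class; for further cases it may hold less often.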